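Student: Here is the reaction, `C1COC([N+:4]([BH3-:6])=[CH2:5])O1>>C1COC([N:4]([BH2:6])[CH3:5])O1`: where between its two ends does the transition state lie?

Tutor: Let us take it patiently, and begin with the drawing. As drawn, from left to right, this step is a hydride shift from boron to carbon in the Lewis adduct of a borane and an imine. The step starts from the Lewis adduct of the borane and the imine, and the B-N bond stays; the saddle point and the path are computed here for that adduct alone, in the gas phase.

Now go through the left side atom by atom. B6 carries three hydrogens, H6 among them, and a formal minus charge. N4 carries a formal plus charge and a double bond to C5, the methylene end. The remaining substituent is a five-membered ring holding two oxygen atoms. On the right side, the former H6 stands on C5, which is now a methyl carbon, and both formal charges are gone. So H6-C5 forms, B6-H6 breaks, and C5-N4 drops to a single bond.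

That gives us several things to ask of the saddle point. What kind of motion does it have, how long are the two bonds there, and how much of their change has taken place?

Start with the motion. The calculation locates a saddle point with a single imaginary frequency of 383i cm-1. Which of the two bonds does that mode stretch? In this mode, H6-C5 makes up 99% of the stretching of the two forming and breaking bonds in the imaginary mode, and B6-H6 makes up 1% of the stretching of the two forming and breaking bonds in the imaginary mode.

Now the geometry. The optimised saddle point has lengths of 2.08 Å for H6-C5 and 1.25 Å for B6-H6 at the transition state. The two reference values to set beside these are B6-H6 measuring 1.22 Å at the reactant end of the path and H6-C5 measuring 1.10 Å at the product end of the path.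

Lengths are one measure, and bond order is the other; by bond order is meant the Wiberg bond order in the IAO basis, by charge the IAO charge, at B3LYP-D3(BJ)/def2-SVP. How far has each of the two bonds come at the saddle point? H6-C5 stands at 7% of its change in bond order at the transition state, and B6-H6 stands at 13% of its change in bond order. The two forming and breaking bonds have made 10% of their change in bond order on average, and the calculation assigns a synchronicity of 0.69 at the transition state. What about the two bonds at N4? The saddle point carries a bond order of 1.57 for C5-N4 at the transition state and a bond order of 0.64 for B6-N4.

So we can return to your question: where on the path does this saddle point stand? The transition state is early, and along the path the bonds change in one stage.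

Two questions remain: how high is the climb, and where does the step end? For the energies, here the level is ωB97M-V/def2-TZVP//B3LYP-D3(BJ)/def2-SVP in the gas phase, energies are told in free energy (low modes after Grimme, 1 atm) and a barrier is measured from the minimum at the reactant end of the path, save where something else is named. The climb comes out as a barrier that comes to 23.6 kcal/mol in free energy (low modes after Grimme, 1 atm) above the minimum at the reactant end of the path at ωB97M-V/def2-TZVP//B3LYP-D3(BJ)/def2-SVP in the gas phase. The step then ends with a reaction energy of -30.6 kcal/mol in free energy (low modes after Grimme, 1 atm) between the minima at the two ends of the path at ωB97M-V/def2-TZVP//B3LYP-D3(BJ)/def2-SVP in the gas phase.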